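What the forecaster could see was the drawing and the bonds that change, along with the level and the medium; it saw no energy, no length and no orbital from any calculation. The drawing is this: `c1ccc([N+:3](=[CH2:1])[O-:4])cc1.O=C1NC(=O)[CH:7]=[CH:2]1>>O=C1NC(=O)[C@@H:7]2[O:4][N:3](c3ccccc3)[CH2:1][C@H:2]12`. The step drawn here, read from left to right, is a 1,3-dipolar cycloaddition of a nitrone to an alkene. Partner A is `[CH2:1]=[N+:3]([O-:4])c1ccccc1`, which bears C1, N3 and O4, and partner B is `O=C1[CH:2]=[CH:7]C(=O)N1`, which bears C2 and C7.

Start with partner A. N3 carries a phenyl ring and a formal positive charge. It is doubly bonded to the methylene carbon C1 and singly bonded to O4, which carries the formal negative charge. Partner B is a ring of five atoms with a carbonyl group on each side of its nitrogen, and its one carbon-carbon double bond, C2-C7, stands between the two carbonyl carbons. C2 and C7 are drawn alike, each with one hydrogen. Across the arrow, C1-C2 and O4-C7 are new bonds, C1-N3 drops to a single bond, and C2-C7 drops to a single bond. The product has a new ring of five atoms, made of C1, N3, O4, C7 and C2, fused to the old ring at C2-C7.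

The forecaster reasoned that the imide on the alkene and the loss of entropy would settle the height of the barrier. The forecaster expected the forming carbon-carbon bond to be the shorter of the two at the saddle point, and it reasoned that the harder oxygen would bond to its alkene carbon at a greater distance. The forecaster judged that a strongly exothermic step should pass its saddle point with both forming bonds still long, and it concluded that the transition state would resemble the reactants and be early.

Now the calculation. The path has a single stage. The saddle point is endo, with the reacting atoms in a ring of five atoms and the rest of the alkene's ring, the ring that holds C2 and C7, pointing to the side of N3, the dipole's middle atom.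

The optimised structure has C1-C2 measuring 2.13 Å at the transition state. The forecast of 2.20 Å for C1-C2 proved 0.07 Å too long, which counts as a hit. On the oxygen side it has O4-C7 measuring 2.18 Å. The forecast of 2.30 Å for O4-C7 proved 0.12 Å too long, which counts as a hit. The finished ring shows C1-C2 measuring 1.54 Å at the product end of the path and O4-C7 measuring 1.44 Å.

Lengths give one view of the saddle point, and bond orders give another. Here the bond orders are of Wiberg's kind, in the IAO basis and the charges are IAO charges, at B3LYP-D3(BJ)/def2-SVP. The two new contacts carry a bond order of 0.40 for C1-C2 at the transition state and a bond order of 0.30 for O4-C7. In the existing framework the same structure shows a bond order of 1.33 for C1-N3, a bond order of 1.45 for C2-C7 and a bond order of 1.24 for N3-O4. C1-C2 has covered 39% of the way to its product bond order, and O4-C7 has covered 29% of the way to its product bond order. On average the two forming bonds stand at 34% of their change in bond order. The blind forecast that the transition state would be early holds: the saddle point is early.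

Turning to the separate molecules and their orbitals, the gap from the HOMO of partner A to the LUMO of partner B at B3LYP-D3(BJ)/def2-SVP, 3.3 eV, is smaller than the gap from the HOMO of partner B to the LUMO of partner A at B3LYP-D3(BJ)/def2-SVP, 6.1 eV. On the matter of charge, partner A has given up 0.11 e of charge at the transition state, and partner B has taken up 0.11 e of charge at the transition state.

Now the energies, where energies are given in enthalpy at ωB97M-V/def2-TZVP//B3LYP-D3(BJ)/def2-SVP in the gas phase and a barrier is counted from the separated molecules, unless something else is named. Bending the two molecules into their saddle-point shapes has a price: the electronic distortion energy of partner B at B3LYP-D3(BJ)/def2-SVP in the gas phase, 7.2 kcal/mol, is smaller than that of partner A, 10.8 kcal/mol. Against that price stands an electronic interaction energy of -23.0 kcal/mol between the two distorted partners at the transition state at B3LYP-D3(BJ)/def2-SVP in the gas phase. Across the whole step the calculation gives a -37.8 kcal/mol reaction energy in enthalpy between the separate, relaxed molecules of the two sides at ωB97M-V/def2-TZVP//B3LYP-D3(BJ)/def2-SVP in the gas phase. The climb itself is a barrier that comes to 3.0 kcal/mol in enthalpy above the separated molecules at ωB97M-V/def2-TZVP//B3LYP-D3(BJ)/def2-SVP in the gas phase. The blind forecast of 10.5 kcal/mol for the barrier in enthalpy above the separated molecules at ωB97M-V/def2-TZVP//B3LYP-D3(BJ)/def2-SVP in the gas phase proved 7.5 kcal/mol too high.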